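In the step `C=[C:6]([N:2]=[C:7]=O)[OH:5]>>C=[C:6]=[N:2][C:7](=O)[OH:5]`, O5-C7 forms. In the same step C6-O5 breaks. By its class are meant the steps of two public data sets, computed anew, that share its pattern of bonds formed, broken and changed in order between the same elements. The reactant is an open-chain molecule of six heavy atoms, and it carries an enol and an isocyanate, joined through N2. C6 is the enol carbon: it bears the hydroxyl group through O5, a double bond to the unlabelled methylene end, and a single bond to N2. N2 has no hydrogen on it and is bound to two carbons, C6 and C7, with a double bond to C7. C7 is the isocyanate carbon, with a double bond to N2, a double bond to an unlabelled terminal oxygen, and no further substituent. The two carbons that take part in the exchange of the oxygen are therefore the two neighbours of N2. The hydroxyl group moves as a unit from C6 to C7, and its hydrogen stays on O5 in both structures, so no bond to hydrogen is among those that change. N2-C7 drops to a single bond, and C6-N2 rises to a double bond. The double bonds to the methylene end and to the terminal oxygen stand on both sides of the arrow. At the saddle point the reacting atoms O5, C6, N2 and C7 form a ring of four atoms. Both structures are neutral, with no formal charge on any atom, and they are isomers. The product is a ketenimine with a carboxyl group on nitrogen: C6 now bears the methylene end and N2 by double bonds, and C7 bears O5 as its hydroxyl group as well as the carbonyl oxygen. Electronic energies in the gas phase, barriers from the minimum at the reactant end of the path; both levels on geometries from B3LYP-D3(BJ)/def2-SVP. At M06-2X/def2-TZVP this step's barrier is 53.5 kcal/mol, at ωB97M-V/def2-TZVP 50.0 kcal/mol: a move by -3.5 kcal/mol. The 72 steps of its class computed alike show -3.7 kcal/mol in the median for that change, eight of ten between -4.5 kcal/mol and -2.5 kcal/mol: this step lies inside that span. In eight of ten or more of these steps the class's median, added to the barrier at M06-2X/def2-TZVP, gave the barrier at ωB97M-V/def2-TZVP to within 1.2 kcal/mol: on a next step of the class computed alike allow for that much. For this step the sum is 49.8 kcal/mol and the barrier at ωB97M-V/def2-TZVP 50.0 kcal/mol: 0.2 kcal/mol apart, within the allowance; with nothing added the two barriers lie 3.5 kcal/mol apart; this step is itself among the 72 steps counted.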